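Student: How close can somebody come to the transition state of this ring closure from the drawn structures alone?

Let us begin with what the forecaster could see. It had the two drawn reactants, the drawn product, the list of bonds that change, and the method that was going to be used. It had no energy, no length and no charge from the calculation. To name the molecules: partner A is `COC(=O)[C:1](C#N)=[N+:5]=[N-:7]`, which bears C1, N5 and N7, and partner B is `[CH2:8]=[CH:4]SC`, which bears C4 and C8. In the drawing, C1 bears a methyl ester group and a cyano group and is joined to N5, which in turn is joined to the terminal N7. In the other molecule C4 bears the methylthio group and C8 is the unsubstituted methylene end. The product is a five-membered ring with two adjacent nitrogen atoms. C1-C8 forms and N7-C4 forms, and nothing in the drawing breaks outright.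

Now the reasoning. The forecaster thought that the ester and cyano groups would leave C1 short of electrons. It reasoned that the methylthio group would push electron density into the double bond, so that C8 should be the nucleophilic end. The forecaster argued that C4 could carry positive character with the help of sulfur. From this it expected the carbon-carbon contact to develop ahead of the nitrogen-carbon contact, and it guessed that the nitrogen-carbon distance would still be long at the saddle point. The forecaster judged that two partners polarised in complementary directions should have a small orbital gap. A small gap, it reasoned, should go with a small barrier and with an early transition state in which the ring would still be open.

With that written down, we can look at the optimised saddle point, where the reacting atoms form a ring of five atoms. It is a genuine saddle point with a single imaginary frequency of 464i cm-1. Start with the carbon-carbon contact: the geometry has C1-C8 measuring 2.19 Å at the transition state. On that distance, the forecast of 2.20 Å for C1-C8 came out 0.01 Å too long, which counts as a hit. The other contact involves nitrogen, and the same geometry has N7-C4 measuring 2.16 Å. The forecast of 2.75 Å for N7-C4 came out 0.59 Å too long.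

Lengths alone say only where the atoms stand, and the next question is how far the bonding itself has come. A word on definitions is needed here: the charges are IAO charges and the bond orders are of Wiberg's kind, in the IAO basis, at B3LYP-D3(BJ)/def2-SVP. Measured that way, the bond order of C1-C8 at the transition state, 0.37, and that of N7-C4, 0.36, are about the same. Set against the whole change that each bond has to make, on average the two forming bonds stand at 38% of their change in bond order at the transition state. As to where on the path the saddle point lies, the blind forecast that the transition state would be early holds: the transition state is early.

You may also ask which way the electrons move between the two molecules. The frontier orbitals give one view: the gap from the HOMO of partner A to the LUMO of partner B at B3LYP-D3(BJ)/def2-SVP, 7.5 eV, is larger than the gap from the HOMO of partner B to the LUMO of partner A at B3LYP-D3(BJ)/def2-SVP, 2.9 eV. The charges give another, and partner A has taken up 0.08 e of charge at the transition state.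

Only now do we come to the energies, and they need a convention: what follows is electronic energy at ωB97M-V/def2-TZVP on geometries from B3LYP-D3(BJ)/def2-SVP in the gas phase wherever nothing else is named, with each barrier counted from the separated molecules. It helps to split the climb into what it costs to bend each molecule into its saddle-point shape and what the two bent molecules get back from each other. At the level of the geometry, the 27.4 kcal/mol of electronic energy to distort partner A, the 8.1 kcal/mol of electronic energy to distort partner B and the electronic interaction energy of -19.7 kcal/mol between them add up to the barrier of 15.8 kcal/mol in electronic energy above the separated molecules at B3LYP-D3(BJ)/def2-SVP in the gas phase. For the step as a whole, from the two reactants to the product, the calculation has a -30.1 kcal/mol reaction energy in electronic energy between the separate, relaxed molecules of the two sides at ωB97M-V/def2-TZVP//B3LYP-D3(BJ)/def2-SVP in the gas phase. The climb itself, with the energy evaluated on those geometries, comes out as a 20.7 kcal/mol barrier in electronic energy above the separated molecules at ωB97M-V/def2-TZVP//B3LYP-D3(BJ)/def2-SVP in the gas phase. For this height, the blind forecast of 10.0 kcal/mol for the barrier in electronic energy above the separated molecules at ωB97M-V/def2-TZVP//B3LYP-D3(BJ)/def2-SVP in the gas phase came out 10.7 kcal/mol too low.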